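Two bonds have to be made in `C=C[C:2]#[N+:4][O-:7].C/[N:1]=[CH:9]/CCC#N>>C=C[C:2]1=[N:4][O:7][C@H:9](CCC#N)[N:1]1C`: C2-N1 and O7-C9, and none has to break. The step drawn here, read from left to right, is a 1,3-dipolar cycloaddition of a nitrile oxide to an imine. On the left, C2 is triple-bonded to N4 and carries a vinyl group; N4 has the formal plus charge and is bonded to O7, which has the formal minus charge. Also on the left, the imine has N1 double-bonded to C9. N1 carries a methyl group, and C9 carries one hydrogen and a two-carbon chain ending in a cyano group. Note for later: C2-N4 drops to a double bond, and N1-C9 drops to a single bond. The product is a neutral five-membered ring made of C2, N4, O7, C9 and N1. In it, C2 bears the vinyl group and the new bond to N1, N1 bears the methyl group and two ring carbons, and C9 is a stereocentre, drawn as one configuration, with the new bond to O7. Both barriers are electronic energies in the gas phase, counted from the separated molecules, on geometries from B3LYP-D3(BJ)/def2-SVP. This step's barrier is 10.6 kcal/mol at M06-2X/def2-TZVP and 8.4 kcal/mol at ωB97M-V/def2-TZVP: it moves by -2.2 kcal/mol. The moves of 76 steps computed alike in its class have the median -2.6 kcal/mol; eight of ten are found in the span from -3.3 kcal/mol to -1.7 kcal/mol: this step lies inside that span. Take the barrier at M06-2X/def2-TZVP of a next step computed alike and add the median of its class; the barrier at ωB97M-V/def2-TZVP should lie within 0.9 kcal/mol of that: in eight of ten cases or more a counted step stayed within the allowance. Left as it stands, this step's 10.6 kcal/mol at M06-2X/def2-TZVP lies 2.2 kcal/mol from its barrier at ωB97M-V/def2-TZVP; once the median is added the distance is 0.4 kcal/mol (the sum: 8.0 kcal/mol): within the allowance. This step is itself among the 76 steps counted.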